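Which bond moves first in `O=[S@@:8](c1cccc(Cl)c1)[O:5][CH2:4][C:7](Cl)=[CH2:2]>>O=[S:8](c1cccc(Cl)c1)([CH2:2][C:7](Cl)=[CH2:4])=[O:5]`: the one that is lost or the one that is made?

The step drawn here, read from left to right, is a [2,3] rearrangement of an allyl sulfinate to an allyl sulfone.

Start with what the drawing settles. On the left, S8 carries a doubly bonded oxygen, a benzene ring with a chlorine atom on it, and O5. O5 is bonded to the methylene carbon C4, C4 is bonded to C7, and C7 bears a chlorine atom and a double bond to the terminal carbon C2. On the right, S8 is bonded directly to C2, and O5 has lost its bond to carbon. So C2-S8 forms and C4-O5 breaks. Around them, C7-C4 rises to a double bond, C2-C7 drops to a single bond and O5-S8 rises to a double bond. The benzene ring and both chlorine atoms stay where they are drawn. The drawing settles which bonds change, and it leaves open their sequence.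

What has to be known next is the geometry of the saddle point. The reacting atoms S8, O5, C4, C7 and C2 form a ring of five atoms at the transition state, which has a single imaginary frequency of 352i cm-1. How long are the two bonds in question there? The optimised structure has lengths of 2.50 Å for C2-S8 and 2.01 Å for C4-O5 at the transition state. Those values need reference points, and the path supplies C4-O5 at 1.42 Å at the reactant end of the path and C2-S8 at 1.84 Å at the product end of the path.

A length alone leaves open how far a bond has travelled. Bond orders are Wiberg bond orders in the IAO basis and charges are IAO charges, at B3LYP-D3(BJ)/def2-SVP. On that measure, C2-S8 stands at 33% of its change in bond order at the transition state, and C4-O5 stands at 59% of its change in bond order. As for the sequence, along the path C4-O5 changes before C2-S8. What does the motion across the saddle point carry? Of the stretching of the two forming and breaking bonds in the imaginary mode, C4-O5 makes up 84%.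

Does the oxygen gather charge as its bond to carbon stretches? O5 has a charge of -0.56 e on O5 at the reactant end of the path and a charge of -0.72 e on O5 at the transition state. And the sulfur? S8 has a charge of 1.23 e on S8 at the reactant end of the path and a charge of 1.46 e on S8 at the transition state.

Where between the two ends does this structure lie? The transition state is central, and the path has a single stage.

Only now comes the cost. Unless something else is named, an energy here is an electronic energy at ωB97M-V/def2-TZVP on geometries from B3LYP-D3(BJ)/def2-SVP in the gas phase and a barrier is counted from the minimum at the reactant end of the path. How high is the saddle point? The calculation gives the step a barrier that comes to 36.2 kcal/mol in electronic energy above the minimum at the reactant end of the path at ωB97M-V/def2-TZVP//B3LYP-D3(BJ)/def2-SVP in the gas phase. And where does the step end? The path closes with a -11.5 kcal/mol reaction energy in electronic energy between the minima at the two ends of the path at ωB97M-V/def2-TZVP//B3LYP-D3(BJ)/def2-SVP in the gas phase.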